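What could the forecaster see, and what was hidden? It had the two reactants, `O[C:9](O)=[O:4]` and `N[NH:7][CH3:1]`, the single product `N[NH:7][C:9](O)(O)[O:4][CH3:1]`, and the list of bonds that change. It had no geometry of the saddle point, no bond order and no energy.

The drawn structures say this much. N7-C9 forms and C1-O4 forms, while C1-N7 breaks. The drawn double bond C9-O4 drops to a single bond. The four labelled atoms C1, N7, C9 and O4 make up a ring of four atoms at the transition state, and the methyl carbon C1 is bonded to N7 in the reactant and to O4 in the product.

From there the forecaster reasoned toward a barrier. It reasoned that a methyl group handed between two heteroatoms inside so small a ring could not be approached from its back side. Both bonds to the methyl carbon should then be weak and bent at the transition state. The forecaster thought that the nucleophilic nitrogen and the carbonyl carbon would help the addition part, but that nothing would ease the cost of the small ring. A costly climb was therefore expected.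

On the look of the transition state, the forecaster argued that the product gives up a strong carbon-oxygen double bond and should lie above the reactants. A transition state close to the product was expected from this. The methyl-nitrogen bond should accordingly be stretched a good deal, and the bond from nitrogen to the carbonyl carbon should be formed to a good part.

Before any number can be weighed, one has to know where it comes from.

The RGD1 data set gives the saddle point and the energies: electronic energies at B3LYP-D3/TZVP in the gas phase, each side as the set optimised it, each molecule on its own. Ours, on the set's geometries, are the bond orders (Wiberg, IAO basis) and the IAO charges, at B3LYP-D3(BJ)/def2-SVP. The set assigned the saddle point to this reaction with a trained classifier, and it reports no path followed from it at a DFT level.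

How long are the three forming and breaking bonds in the ring? The saddle point shows N7-C9 at 1.50 Å and C1-O4 at 2.10 Å and C1-N7 at 2.17 Å at the transition state. Lengths alone do not tell how much bonding there is, and the bond orders speak to that: the calculation gives an N7-C9 bond order of 0.85 and a C1-N7 bond order of 0.41. The methyl carbon has a second partner in the ring, and for it the calculation gives a C1-O4 bond order of 0.41. What has become of the carbonyl bond? The calculation gives a C9-O4 bond order of 1.19.

How far has each bond changed between the reactant picture and the product picture? On the bond from nitrogen to the carbonyl carbon: N7-C9 has made 87% of its change in bond order at the transition state. On the two bonds of the methyl carbon: C1-N7 has made 60% of its change in bond order, and C1-O4 has made 43% of its change in bond order. Over the whole ring, the three forming and breaking bonds have made 64% of their change in bond order on average. On the two new bonds: at the transition state, N7-C9 is further along than C1-O4.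

How high is the saddle point? The calculation gives a barrier of 58.9 kcal/mol above the separate reactants. Where does the product stand? The calculation gives a reaction energy that comes to -2.0 kcal/mol. For the way back it gives a reverse barrier of 60.9 kcal/mol above the product. At this level the product lies below the separate reactants, so the forecaster's guess that it would lie above them does not hold.

Now the verdicts, item by item. On the height: the blind forecast of 48.0 kcal/mol for the barrier was 10.9 kcal/mol too low. On the new bond at the carbonyl carbon: the blind forecast of 1.75 Å for N7-C9 at the transition state was 0.25 Å too long. On the breaking bond of the methyl group: the forecast of 2.05 Å for C1-N7 was 0.12 Å too short, which counts as a hit. On the position of the saddle point: the blind forecast that the transition state would be late holds: the transition state is late.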